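I begin with the forecaster's first thought on seeing the structures. The step as drawn: `[CH2:8]=[NH+:9][CH2-:3].Clc1cccc(C[C:5]#[CH:7])c1>>Clc1cccc(C[C:5]2=[CH:7][CH2:8][NH:9][CH2:3]2)c1`. The forecaster thought that neither carbon end of the chain through N9 carried a stabilizing substituent. It reasoned that this chain would be exceptionally reactive.

Before I go on, I name what I am looking at. The step drawn here, read from left to right, is a 1,3-dipolar cycloaddition of an azomethine ylide to an alkyne. Partner A is `[CH2:8]=[NH+:9][CH2-:3]`, which bears C3, C8 and N9, and partner B is `[CH:7]#[C:5]Cc1cccc(Cl)c1`, which bears C5 and C7.

Now I read the drawing atom by atom. C8 carries a double bond to N9. N9 is joined to C3. N9 bears a formal plus charge and C3 a formal minus charge. C7 is the terminal carbon of the triple bond. C5 carries the methylene group that leads to the chlorinated ring. Two bonds form, C8-C7 and C3-C5. That closes a five-membered ring. C8-N9 drops to a single bond. C5 and C7 keep a double bond between them in the product.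

Back to the forecaster's line of thought. The forecaster judged partner B to be a simple unactivated alkyne with a nearly neutral substituent. It expected the high-lying filled orbital of partner A to do the work. It reasoned that the barrier would be low. The forecaster reasoned that any difference between the two new bonds would have to come from the alkyne. The forecaster judged the terminal carbon C7 to be open and to have the larger orbital coefficient. C8-C7 should therefore be the shorter forming bond, and C3-C5 should be somewhat longer. It expected an early transition state with both bonds still long and partial.

I leave the forecast there and turn to the calculation. Before any energy, I fix the convention: unless the sentence names something else, read every energy as electronic energy at ωB97M-V/def2-TZVP on geometries from B3LYP-D3(BJ)/def2-SVP in the gas phase and every barrier as measured from the complex of the two partners.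

How high is the climb? The climb comes out as a 5.7 kcal/mol barrier above the complex of the two partners, in electronic energy at ωB97M-V/def2-TZVP//B3LYP-D3(BJ)/def2-SVP in the gas phase. The blind forecast of 7.5 kcal/mol for the barrier in electronic energy above the complex of the two partners at ωB97M-V/def2-TZVP//B3LYP-D3(BJ)/def2-SVP in the gas phase was 1.8 kcal/mol too high, which counts as a hit.

I go on along the path. Past the saddle point comes a -82.5 kcal/mol reaction energy between the minima at the two ends of the path, in electronic energy at ωB97M-V/def2-TZVP//B3LYP-D3(BJ)/def2-SVP in the gas phase.

What does the saddle point cost each partner? The electronic distortion energy of partner A at B3LYP-D3(BJ)/def2-SVP in the gas phase, 4.6 kcal/mol, is smaller than that of partner B, 6.3 kcal/mol. Against those costs stands an electronic interaction energy of -13.0 kcal/mol between the two distorted partners at the transition state at B3LYP-D3(BJ)/def2-SVP in the gas phase.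

Which pair of frontier orbitals lies closer? The gap from the HOMO of partner A to the LUMO of partner B at B3LYP-D3(BJ)/def2-SVP, 3.7 eV, is smaller than the gap from the HOMO of partner B to the LUMO of partner A at B3LYP-D3(BJ)/def2-SVP, 6.8 eV.

Now the geometry, one forming bond at a time. The optimised saddle point has a C8-C7 distance of 2.51 Å at the transition state. The forecast of 2.22 Å for C8-C7 was 0.29 Å too short. For the bond to the substituted carbon, the structure shows a C3-C5 distance of 2.50 Å. The forecast of 2.35 Å for C3-C5 was 0.15 Å too short, which counts as a hit. Set side by side, C8-C7 at the transition state, 2.51 Å, and C3-C5, 2.50 Å, are about the same. The finished ring has a C8-C7 distance of 1.51 Å at the product end of the path and a C3-C5 distance of 1.52 Å.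

Lengths alone do not finish the job, so I turn to the electrons in these bonds. Bond orders are Wiberg bond orders in the IAO basis and charges are IAO charges, at B3LYP-D3(BJ)/def2-SVP. The saddle point carries a bond order of 0.21 for C8-C7 at the transition state and a bond order of 0.20 for C3-C5. On the chain and the alkyne I read a bond order of 1.36 for C8-N9, a bond order of 2.65 for C7-C5 and a bond order of 1.36 for N9-C3.

How much charge has moved between the partners? Partner A has given up 0.13 e of charge at the transition state.

One more question remains: what is the overall shape of the path? The path has a single stage. Along the path C8-C7 and C3-C5 change together. The pair of forming bonds shows a synchronicity of 0.98 at the transition state.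

Last, I ask how far the step has come at its saddle point. C8-C7 has made 21% of its change in bond order at the transition state. C3-C5 has made 20% of its change in bond order. The two forming bonds have made 20% of their change in bond order on average. The blind forecast that the transition state would be early holds: the saddle point is early.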